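`c12c(c(oc2c(c(cc1OC)OC)C#N)[CH:5]=[O:7])C.C1[C@H]([N:2](CC1)[C:4]1CCCC[CH:6]=1)[C:8](=O)[OH:11]`

Note to self on this one: at the transition state, does H11 sit on O11 or on O7?

The step as drawn: `c12c(c(oc2c(c(cc1OC)OC)C#N)[CH:5]=[O:7])C.C1[C@H]([N:2](CC1)[C:4]1CCCC[CH:6]=1)[C:8](=O)[OH:11]>>c1(C)c([C@@H:5]([OH:7])[C@H:6]2CCCC/[C:4]2=[N+:2]2/[C@@H](CCC2)[C:8]([O-:11])=O)oc2c(C#N)c(OC)cc(OC)c21`

The change drawn is an addition of a proline enamine to an aldehyde.

Reading the structures. The substrate has a benzene ring fused to a five-membered oxygen ring. The benzene ring bears two methoxy groups and a cyano group; the five-membered ring bears a methyl group and the aldehyde. The enamine has a six-membered carbon ring and the five-membered proline ring.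

Now the labels. C5 is the aldehyde carbon, double-bonded to O7. C6 is the enamine's ring CH, double-bonded to C4, and C4 sits on N2. The acid group on the proline ring has C8 and O11, with H11 on O11.

Two bonds form, C5-C6 and O7-H11, and H11-O11 breaks. Between the drawn sides, C4-C6 turns into a single bond, N2-C4 becomes a double bond and C5-O7 turns into a single bond. In the product N2 carries a positive charge and O11 a negative one.

What are the distances at the transition state? The computed structure has C5-C6 of length 2.03 Å in the transition state. O7-H11 in the transition structure, 1.44 Å, is longer than H11-O11, 1.04 Å.

And the bond orders in that same structure? GFN2-xTB supplied the Wiberg bond orders. For the two new bonds, the transition state shows a C5-C6 bond order of 0.40 at the saddle point and an O7-H11 bond order of 0.18. The bond that breaks has an H11-O11 bond order of 0.66. On the enamine side there is a C4-C6 bond order of 1.34, next to an N2-C4 bond order of 1.36. At the two oxygen ends, the structure has a C5-O7 bond order of 1.42, next to an O11-C8 bond order of 1.25.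

How high is this saddle point, and where does the step come out?

A neural network potential named OrbMol v2 provided both geometries and energies.

Counting starts at the two partners' complex, with gas-phase electronic energy, if nothing else is said.

The computation finds a barrier of 14.7 kcal/mol. For the two sides of the step, it has a reaction energy that comes to -2.7 kcal/mol from one end of the path to the other. The path was traced from a single starting conformer. The potential mimics ωB97M-V/def2-TZVPD. A shift fitted to DFT on similar steps lowered the energy of the saddle point by three tenths of a kcal/mol.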